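`C[C@@H:9]1[CH:8]=[C:5](Br)[CH2:6][C:2]1=[O:4]>>C/[CH:9]=[CH:8]\[C:5](Br)=[CH2:6].[C-:2]#[O+:4]`

`C[C@@H:9]1[CH:8]=[C:5](C(F)(F)F)[CH2:6][C:2]1=[O:4]>>C/[CH:9]=[CH:8]\[C:5](C(F)(F)F)=[CH2:6].[C-:2]#[O+:4]`

The two reactions shown share their class: either one, taken from left to right as drawn, is a cheletropic loss of carbon monoxide from a cyclic ketone to a diene.

One change between the two structures: C5 carries a bromo group in the bromo member and a trifluoromethyl group in the trifluoromethyl member. Everything else in the drawing is shared, so one account of the bonds covers both.

Left-hand side: a single molecule, a cyclic ketone with a five-membered ring. Going round the ring: C2, C9, C8, C5, C6, then back to C2. C2 is the carbonyl carbon, double-bonded to O4, and C8-C5 is the ring double bond. Right-hand side: two molecules, an open-chain diene and carbon monoxide, which holds C2 and O4.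

Bonds gone: C9-C2 and C6-C2 both break, which opens the ring and cuts C2 off from the chain. No new bond joins atoms that are unconnected on the left-hand side. C9-C8 rises to a double bond, and so does C5-C6. C8-C5 drops to a single bond. C2-O4 is double on the left-hand side and triple on the right-hand side.

Where the changed group sits: on C5, on both sides. That puts it directly on an atom whose bonds change, at the shared end of C8-C5 and C5-C6. Neither breaking bond touches C5, but C5 is next to C6, one end of C6-C2. In the diene, C5 is an inner carbon, between C8 and the methylene end C6.

Neither kind of energy has structures of its own: structures and harmonic frequencies are those of B3LYP-D3(BJ)/def2-SVP; either member's reaction energy is a difference between the separate, relaxed molecules of the two sides: right-hand side less left-hand side; the reaction energies compared come from the single level B3LYP-D3(BJ)/def2-SVP, for the gas phase; lower means more negative or less positive, and a lower member is named only where the two differ by more than 1.0 kcal/mol; each free energy is that of ideal gases at 1 atm and 298.15 K; both reactions split one molecule into two; the entropy gained with the new free motion enters only the free energy, with a minus sign.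

The bromo member has a reaction energy of 30.4 kcal/mol in electronic energy, the trifluoromethyl member one of 31.3 kcal/mol, 0.9 kcal/mol from each other: no lower member is named.

In free energy the bromo member shows a reaction energy of 15.1 kcal/mol, the trifluoromethyl member one of 16.5 kcal/mol; the two differ by 1.4 kcal/mol, with the bromo member the lower.

Subtracting the bromo member's reaction energy from the trifluoromethyl member's gives the energy of a formal exchange: the trifluoromethyl member's reaction forwards, the bromo member's backwards.

As the kind of energy changes, the bromo member's reaction energy shifts by -15.3 kcal/mol, the trifluoromethyl member's by -14.8 kcal/mol: the difference goes from +0.9 kcal/mol to +1.4 kcal/mol, a change of 0.5 kcal/mol.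

For 320 pairs from 264 reactions of the class, one reaction energy shifts by 14.8 kcal/mol and a pair's difference by 0.3 kcal/mol (median sizes); in eight pairs out of ten the difference changes by 0.7 kcal/mol at most; a lower member is named in electronic energy in 192 pairs; in free energy that member stays lower in 163, gives way in none, and the call is too close in 29; this pair was itself counted.

For a pair of the class that was not counted, estimate the difference in free energy by the one in electronic energy; eight times out of ten the two lie within 0.7 kcal/mol; the lower member stays the lower in 163 of 192 pairs that can be ranked; the 0.3 kcal/mol of a difference compares with 14.8 kcal/mol for a reaction energy on its own: at least double; whether the harmonic treatment is right in itself, these counts do not say.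

The rule, applied to this pair, misses by 0.5 kcal/mol, within the 0.7 kcal/mol allowed; the call is too close in electronic energy; in free energy the lower reaction energy belongs to the bromo member.

How often such an estimate holds was counted on some computed cases of the class; for further cases it may hold less often.

B3LYP-D3(BJ)/def2-SVP puts the electronic reaction energies too high: on the same geometries ωB97M-V/def2-TZVP gives +25.5 kcal/mol for the bromo member and +26.4 kcal/mol for the trifluoromethyl member.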